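Two bonds have to form in `CN(C)C(=O)[C:9]#[CH:6].C[S:4][OH:5]>>CN(C)C(=O)[C:9](=[CH2:6])[S@@:4](C)=[O:5]`, C6-H5 and C9-S4, and one has to break, O5-H5. Let us read the left side of the board. In `C[S:4][OH:5]`, H5 is bonded to O5, O5 is bonded to S4, and S4 carries a methyl group. In `CN(C)C(=O)[C:9]#[CH:6]`, C6 and C9 are joined by a triple bond, and the dimethylamide group stands on C9. Now the right side. In `CN(C)C(=O)[C:9](=[CH2:6])[S@@:4](C)=[O:5]`, the former H5 is on C6, S4 is on C9, and S4 still carries O5 and the methyl group. C6 and C9 are drawn with a double bond there, and the S4-O5 bond has gone from single to double.

As drawn, from left to right, this step is a syn addition of a sulfenic acid to an alkyne over five centres, giving the vinyl sulfoxide.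

What stands between these two ends? How high is the saddle point? And when we say "the barrier", which number do we mean, given that one saddle point can be quoted in several kinds of energy? Where does each kind place it, and where does the step lead?

Energies are given in electronic energy at ωB97M-V/def2-TZVP//B3LYP-D3(BJ)/def2-SVP in the gas phase and a barrier is counted from the separated molecules, unless something else is named. Our starting point is the bare electronic energy, and for this saddle point the calculation gives a barrier that comes to 6.9 kcal/mol above the separated molecules, in electronic energy at ωB97M-V/def2-TZVP//B3LYP-D3(BJ)/def2-SVP in the gas phase.

Let us go through the kinds of energy one at a time. Zero-point energy is the next term on the board, and with it we write a barrier that comes to 7.0 kcal/mol above the separated molecules, in electronic energy with zero-point energy at ωB97M-V/def2-TZVP//B3LYP-D3(BJ)/def2-SVP in the gas phase. Enthalpy comes next, and here the computed value is a barrier that comes to 6.4 kcal/mol above the separated molecules, in enthalpy at ωB97M-V/def2-TZVP//B3LYP-D3(BJ)/def2-SVP in the gas phase.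

Then we come to the quantity many of us mean when we talk about rates. The free energy of activation is the difference in Gibbs free energy between the saddle point and the separated reactants, at a stated temperature and standard state. The harmonic treatment gives a barrier that comes to 19.1 kcal/mol above the separated molecules, in free energy (harmonic, 1 atm) at ωB97M-V/def2-TZVP//B3LYP-D3(BJ)/def2-SVP in the gas phase.

What happens when we handle the low modes differently? The board now carries a barrier that comes to 20.0 kcal/mol above the separated molecules, in free energy (low modes after Grimme, 1 atm) at ωB97M-V/def2-TZVP//B3LYP-D3(BJ)/def2-SVP in the gas phase.

One choice remains open: which standard state do we write beside the number? With the low modes handled the same way, we arrive at a barrier that comes to 18.1 kcal/mol above the separated molecules, in free energy (low modes after Grimme, 1 M) at ωB97M-V/def2-TZVP//B3LYP-D3(BJ)/def2-SVP in the gas phase. Going back to the harmonic treatment, we write a barrier that comes to 17.2 kcal/mol above the separated molecules, in free energy (harmonic, 1 M) at ωB97M-V/def2-TZVP//B3LYP-D3(BJ)/def2-SVP in the gas phase.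

That leaves the far side of the saddle point, and the two ends of the path.

The step has a reaction energy that comes to -25.0 kcal/mol between the minima at the two ends of the path, in electronic energy at ωB97M-V/def2-TZVP//B3LYP-D3(BJ)/def2-SVP in the gas phase.

It also has a reaction energy that comes to -17.6 kcal/mol between the minima at the two ends of the path, in electronic energy at B3LYP-D3(BJ)/def2-SVP in the gas phase.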